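Which groups sit on or next to the reacting atoms of `COC(=O)[C@@:6]12[C@@](C)(Cl)C[C@@H:8]([CH:1]=[CH:5]1)[O:7][C:2]2=O>>COC(=O)[C:6]1=[CH:5][CH:1]=[CH:8]C[C@]1(C)Cl.O=[C:2]=[O:7]`? C6 carries a methyl ester group, and its neighbour beyond the reacting atoms is a quaternary carbon bearing a methyl group and a chlorine atom. C8 carries one hydrogen, and its neighbour beyond the reacting atoms is a methylene group, which links it to that quaternary carbon. C5 and C1 each carry one hydrogen. C2 carries a carbonyl oxygen, and O7 has only its two ring bonds.

As drawn, from left to right, this step is a retro-Diels-Alder loss of carbon dioxide from the bicyclic adduct of a 2-pyrone and an alkene.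

What is the skeleton of the reactant? `COC(=O)[C@:6]12[CH:5]=[CH:1][C@H:8](C[C@]1(C)Cl)[O:7][C:2]2=O` is a bicycle with C6 and C8 as its bridgeheads. Three bridges of two atoms join them: the alkene bridge of C5 and C1, the lactone bridge of C2 and O7, and the bridge of the quaternary carbon and the methylene group. Each pair of bridges makes up a six-membered ring.

Which bonds change? Two bonds break, both at the ends of the lactone bridge: C6-C2 breaks and C8-O7 breaks. C6-C5 rises to a double bond, and so does C1-C8. C5-C1 drops to a single bond. O7-C2 rises to a double bond.

What is new in the products? The lactone bridge is now `O=[C:2]=[O:7]`, in which C2 bears two doubly bonded oxygens, O7 among them. The other product, `COC(=O)[C:6]1=[CH:5][CH:1]=[CH:8]C[C@]1(C)Cl`, has a single six-membered carbon ring, in which C6 is an alkene carbon bearing the ester group, and C5, C1 and C8 are alkene carbons with one hydrogen each.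

The two barriers are taken from the reactant at its lowest located minimum; one level serves throughout, B3LYP-D3(BJ)/def2-SVP, for geometries and harmonic frequencies too; free energies are for an ideal gas at 1 atm, 298.15 K; in this class one molecule passes through the saddle point. To the electronic barrier are added the changes in zero-point energy and thermal enthalpy and the entropy term, which is minus the temperature times the change in entropy. This step's barrier goes from 27.9 kcal/mol in electronic energy to 25.0 kcal/mol in free energy: by -2.9 kcal/mol. Taken alone the entropy term amounts to -0.7 kcal/mol; with one molecule, translation is kept and rotation nearly so, and what changes is vibration. In the 244 steps counted for this class the median correction is -3.0 kcal/mol, four in five from -3.5 kcal/mol to -2.6 kcal/mol; this step's correction lies inside that range. On a further step of the class take 3.0 kcal/mol off the electronic barrier and keep a margin of 0.5 kcal/mol: that held in at least four of five counted steps. Tried on this step: 27.9 kcal/mol with 3.0 kcal/mol taken off comes to 24.9 kcal/mol; the calculation gives 25.0 kcal/mol: 0.1 kcal/mol off, inside the margin.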